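`C[C:9]1=[C:1](C(F)(F)F)[CH2:5][N:7]=[N:6][CH2:3]1>>C[C:9]([C:1](C(F)(F)F)=[CH2:5])=[CH2:3].[N:7]#[N:6]`

`C[C:9]1=[C:1](F)[CH2:5][N:7]=[N:6][CH2:3]1>>C[C:9]([C:1](F)=[CH2:5])=[CH2:3].[N:7]#[N:6]`

The two reactions shown share their class: either one, taken from left to right as drawn, is a retro-Diels-Alder loss of dinitrogen from a 3,6-dihydropyridazine to a diene.

One swap separates the two: the trifluoromethyl member has a trifluoromethyl group on C1, and the fluoro member has a fluorine atom on C1. Left-hand side, both members: a six-membered ring. Its atoms in sequence are C1, C5, N7, N6, C3 and C9, with C9 bonded back to C1. The ring's double bonds are C1-C9 and N6-N7. C5 and C3 are methylene carbons, each bonded to a ring nitrogen. Right-hand side, both members: two separate molecules, an open-chain diene and dinitrogen. C5-N7 and C3-N6 are gone. C5-C1 and C9-C3 are drawn single on the left-hand side and double on the right-hand side. C1-C9 drops to a single bond. N6-N7 is drawn double on the left-hand side and triple on the right-hand side. Now the varied group: on both sides of both members it is attached directly to C1, an atom whose bonds change. C1 is bonded to C5, one end of the broken C5-N7. C3, one end of the broken C3-N6, is two bonds from C1, through C9.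

The structures of reactants and products were optimised once, in the gas phase, and both media use them; one definition serves both members: right-hand side less left-hand side, taken between the separate, relaxed molecules of the two sides; a difference of 1.0 kcal/mol or less is too close to call; above that, the lower reaction energy is the more negative or less positive one; only the medium changes; the reaction energies stay electronic and at B3LYP-D3(BJ)/def2-SVP.

The reaction energies in the gas phase are -29.7 kcal/mol (the trifluoromethyl member) and -33.4 kcal/mol (the fluoro member): a difference of 3.7 kcal/mol, and the fluoro member lies lower.

For the reaction energy in a conductor-like polarizable continuum model of acetonitrile the calculation returns -25.9 kcal/mol for the trifluoromethyl member and -30.0 kcal/mol for the fluoro member; the two differ by 4.1 kcal/mol, with the fluoro member the lower.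

The difference, the fluoro member's reaction energy less the trifluoromethyl member's, is what a formal exchange would cost or give: the fluoro member's reaction forwards together with the trifluoromethyl member's backwards.

On going from the gas phase to the conductor-like model of acetonitrile the reaction energy of the trifluoromethyl member shifts by +3.8 kcal/mol, the one of the fluoro member by +3.4 kcal/mol: the difference goes from -3.7 kcal/mol to -4.1 kcal/mol, a change of 0.4 kcal/mol.

For 315 pairs from 253 reactions of the class, one reaction energy shifts by 3.2 kcal/mol and a pair's difference by 0.4 kcal/mol (median sizes); in eight pairs out of ten the difference changes by 0.8 kcal/mol at most; 240 pairs can be ranked in the gas phase, and in the conductor-like model of acetonitrile the ranking is unchanged in 221, reversed in 1 and lost, as too close, in 18; this pair was itself counted.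

In the case of one more pair from this class, the difference in the gas phase serves as the estimate in the conductor-like model of acetonitrile, to within 0.8 kcal/mol eight times out of ten; of the 240 ranked pairs the ranking survives in 221; for a single reaction energy the median shift is 3.2 kcal/mol, two times the difference's 0.4 kcal/mol or more; the counts compare one setting with the other and give no verdict on the continuum model.

The rule, applied to this pair, misses by 0.4 kcal/mol, within the 0.8 kcal/mol allowed; and the fluoro member keeps the lower reaction energy from the gas phase to the conductor-like model of acetonitrile.

How often such an estimate holds was counted on some computed cases of the class; for further cases it may hold less often.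

With the geometries unchanged, a better level, ωB97M-V/def2-TZVP, gives gas-phase reaction energies of -35.5 kcal/mol for the trifluoromethyl member and -38.9 kcal/mol for the fluoro member.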